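At the reactant end of the path stands `C=[C:8](O)[N:9](N)[C:4](=O)[OH:2]`, with every bond still as drawn. The nitrogen N9 carries three substituents: an amino group, the carbon C8 of a hydroxy-substituted vinyl group, and the carbon C4 of a carboxyl group. The hydroxyl oxygen O2 is attached to C4. The products are `C=[C:8](O)[OH:2]` and `N[N:9]=[C:4]=O`, and reading one side against the other identifies what has to happen. The hydroxyl group leaves C4 and arrives at C8, so C4-O2 breaks and C8-O2 forms. The link N9-C8 breaks, which separates the two fragments. The bond N9-C4 stays and rises to a double bond. The four atoms C8, N9, C4 and O2 are the whole of the reacting set, and at the transition state the reacting atoms form a ring of four atoms.

The structures leave several matters open. How high is the barrier for a hydroxyl shift through such a ring? Where along the path does the transition state lie? How far has each of the three bonds changed at the points that can be inspected, and is there one stage or several?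

Two conventions are needed for what comes next. For the bond descriptors, the charges are IAO charges and the bond orders are of Wiberg's kind, in the IAO basis. For the energies, energies are given in electronic energy at B3LYP-D3(BJ)/def2-SVP in the gas phase, unless something else is named, and a barrier is counted from the minimum at the reactant end of the path.

The place to look at the start of the climb is the contact between O2 and C8, set against the two bonds that must give way. In the computed path, at 24% of the stretch of the path in which the bonds change the electronic energy at B3LYP-D3(BJ)/def2-SVP in the gas phase is 45.5 kcal/mol above the minimum at the reactant end of the path, with C8-O2 at 1.93 Å (bond order 0.16), N9-C8 at 1.49 Å (0.91), C4-O2 at 1.53 Å (0.79).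

The next thing to settle is the position of the saddle point. According to the calculation, the transition state lies at 53% of the stretch of the path in which the bonds change, and judged by how far the bond changes have come, the transition state is central. The height of the top belongs beside its position. The path itself has a barrier in electronic energy above the minimum at the reactant end of the path at B3LYP-D3(BJ)/def2-SVP in the gas phase that comes to 77.4 kcal/mol. A single-point evaluation on the same geometries yields a barrier in electronic energy above the minimum at the reactant end of the path at ωB97M-V/def2-TZVP//B3LYP-D3(BJ)/def2-SVP in the gas phase that comes to 77.5 kcal/mol.

Do the bonds of the ring change as one event? On the overall form, the path has a single stage. For the individual bonds the midpoints of change can be quoted one by one. For the new bond, C8-O2 reaches half of its change at 47% of the stretch of the path in which the bonds change. For the bond by which the hydroxyl group departs, C4-O2 reaches half of its change at 45% of that stretch. For the bond between the fragments, N9-C8 reaches half of its change at 60% of that stretch. One comparison at the saddle point is resolved by the calculation: at the transition state, N9-C8 is less advanced than C4-O2. The remaining pairings of these bonds are left open here, and the midpoints stand as given.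

What remains is the product end, where the question is whether O2 now belongs to C8 and what is left of the two bonds to be cut. There, at 99% of the stretch of the path in which the bonds change the electronic energy at B3LYP-D3(BJ)/def2-SVP in the gas phase is 44.8 kcal/mol above the minimum at the reactant end of the path, with C8-O2 at 1.36 Å (bond order 1.03), N9-C8 at 2.20 Å (0.07), C4-O2 at 2.38 Å (0.03).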